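Start with the drawing, and read the groups off it: `CCC/[C:4](=[CH:6]/[CH:1]=[N:9]/C)[O:7][C:2](C)=O>>CCC[C:4](/[CH:6]=[CH:1]\[N:9](C)[C:2](C)=O)=[O:7]`. The step drawn here, read from left to right, is a 1,5-shift of an acyl group from oxygen to nitrogen. What sits at the reacting atoms? C2 is the carbonyl carbon of an acetyl group, with a methyl group and a carbonyl oxygen of its own, and it is joined to O7. O7 links it to C4, which also carries a propyl group and is double-bonded to C6. C6 and C1 each bear one hydrogen and are joined by a single bond, and C1 is double-bonded to N9, the imine nitrogen, which carries a methyl group. Which bonds change? N9-C2 forms and O7-C2 breaks. C4-O7 rises to a double bond, C6-C4 drops to a single bond, C1-C6 rises to a double bond and N9-C1 drops to a single bond. What is new in the product? N9 is now an amide nitrogen bearing the acetyl group, and C4 is a ketone carbon with O7 as its oxygen. Counted from the reactant at its lowest located minimum: electronic energies, gas phase, geometries from B3LYP-D3(BJ)/def2-SVP throughout. At B3LYP-D3(BJ)/def2-SVP this step's barrier is 7.4 kcal/mol, at B3LYP-D3(BJ)/def2-TZVP 10.3 kcal/mol: a move by +2.9 kcal/mol. Its class, 146 steps computed alike, has a median of +2.0 kcal/mol for that change, with eight of ten from +0.8 kcal/mol to +2.7 kcal/mol: this step lies over the upper end of that span. For a next step computed alike expect the barrier at B3LYP-D3(BJ)/def2-TZVP within 1.2 kcal/mol of its barrier at B3LYP-D3(BJ)/def2-SVP plus the class's median: the sum lay that near in eight of ten or more of the steps counted. With nothing added this step's barriers at B3LYP-D3(BJ)/def2-SVP and at B3LYP-D3(BJ)/def2-TZVP lie 2.9 kcal/mol apart; with the median added the sum reads 9.4 kcal/mol and misses by 0.9 kcal/mol: within the allowance; that allowance is the span's longer side from the median: a step can lie beyond the end nearer the median and within the allowance. The 146 steps counted do not include this step.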